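When these two molecules join into a ring, which carbon bonds to which, and how high is each barrier?

Start with the drawings, before any number. One molecule is `C[C:1]#[N+:4][CH2-:8]`. Its C1 carries a methyl group and is triply bonded to N4, while N4 is joined to the methylene end C8, which bears the formal negative charge. So the two ends of this three-atom unit look quite unlike each other: one end has a methyl group, and the other has only two hydrogens. The other molecule is `C[C:5]#[C:7]c1ccc(F)cc1`. Here the triple bond joins C5 and C7, with a methyl group on C5 and a para-fluorophenyl ring on C7.

C1 and C8 must each find a carbon of that triple bond, and the drawing allows two pairings. Path 2 is drawn as `C[C:1]#[N+:4][CH2-:8].C[C:5]#[C:7]c1ccc(F)cc1>>C[C:1]1=[N:4][CH2:8][C:5](C)=[C:7]1c1ccc(F)cc1`. Here C1-C7 forms and C8-C5 forms, and the ring runs C1, N4, C8, C5, C7. Path 1 is drawn as `C[C:1]#[N+:4][CH2-:8].C[C:5]#[C:7]c1ccc(F)cc1>>C[C:1]1=[N:4][CH2:8][C:7](c2ccc(F)cc2)=[C:5]1C`. Here C1-C5 forms and C8-C7 forms, and the ring runs C1, N4, C8, C7, C5. Either way the product has a five-membered ring: `C[C:1]1=[N:4][CH2:8][C:5](C)=[C:7]1c1ccc(F)cc1` on path 2 and `C[C:1]1=[N:4][CH2:8][C:7](c2ccc(F)cc2)=[C:5]1C` on path 1. In both products C1 is double-bonded to N4, C5 is double-bonded to C7, and C8 is a ring methylene joined to N4. The products differ in their neighbours. On path 2 the aryl-bearing C7 stands beside the methyl-bearing C1. On path 1 the two methyl-bearing carbons, C1 and C5, stand side by side, and C7 is joined to C8.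

Now hear what a forecaster made of the drawings alone. The forecaster reasoned that C8 would be the electron-rich end, with its highest occupied orbital polarised onto that carbon, a premise that is probably mistaken, since in a simple nitrile ylide that orbital is usually largest on the nitrile carbon, here C1. On that premise it expected C8 to bond to C5, because the developing density would then stand on C7 and could spread into the aromatic ring. The forecaster thought that the aryl group beside the methyl on C1 would work against path 2, but it judged that the orbital argument should outweigh that contact. The forecaster expected that path 2 would have the lower barrier.

Barriers are counted from the separated molecules; unless something else is named they are given in electronic energy, in the gas phase, at ωB97M-V/def2-TZVP//B3LYP-D3(BJ)/def2-SVP. The blind forecast that path 2 would have the lower barrier does not hold: the barrier in electronic energy above the separated molecules at ωB97M-V/def2-TZVP//B3LYP-D3(BJ)/def2-SVP in the gas phase on path 2, 9.8 kcal/mol, and that on path 1, 10.0 kcal/mol, are about the same.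

Let us walk to each saddle point and look at the two bonds being made. We need one yardstick for that. Bond orders are Wiberg bond orders in the IAO basis, at B3LYP-D3(BJ)/def2-SVP. For the two forming bonds of path 2, C1-C7 at the transition state of path 2, 2.47 Å, and C8-C5, 2.48 Å, are about the same. For the two forming bonds of path 1, C8-C7 at the transition state of path 1, 2.57 Å, is longer than C1-C5, 2.36 Å. Judged by progress, at the transition state of path 1, C1-C5 and C8-C7 are about equally far along.

Now put the two saddle points side by side. The two paths are about the same in the mean share of their change in bond order that the two forming bonds have made and the synchronicity, all at the transition state. On their place along the path, the transition state is early in both paths.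

Back to your question about the barriers, and to the pair of them as one comparison. The barrier in electronic energy above the separated molecules at ωB97M-V/def2-TZVP//B3LYP-D3(BJ)/def2-SVP in the gas phase of path 1 and that of path 2 lie 0.2 kcal/mol apart, which counts as about the same, and path 2 and path 1 lie too close to name a winner.

The two ring products come next. The reaction energy in electronic energy between the separate, relaxed molecules of the two sides at ωB97M-V/def2-TZVP//B3LYP-D3(BJ)/def2-SVP in the gas phase on path 2, -94.7 kcal/mol, and that on path 1, -94.9 kcal/mol, are about the same.

The last comparison takes the barriers again, this time with the method that produced the geometries. The barrier in electronic energy above the separated molecules at B3LYP-D3(BJ)/def2-SVP in the gas phase on path 2, 6.9 kcal/mol, and that on path 1, 7.0 kcal/mol, are about the same.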